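`C=[C:7]1[CH-:8][C@@H:6](C)[N@H+:4]1C`

In the reaction as drawn, a methyl group sits on each end of N4-C6: `C=[C:7]1[CH-:8][C@@H:6](C)[N@H+:4]1C>>C=[C:7](/[CH:8]=[CH:6]\C)[NH:4]C`.

The bonds that change in this step: a carbon-nitrogen bond breaks and a carbon-carbon single bond becomes a double bond; the members of its class, steps that start from one molecule, drawn from a public data set and recomputed here, share this pattern. In the steps of one class the same bonds change and the same ones share an atom; the members have at most 10 non-hydrogen atoms.

What is the reactant? It is a four-membered ring of three carbons and one nitrogen, with a methylene end doubly bonded to one ring carbon. That carbon is C7, bonded to N4 and C8 in the ring. N4 carries the formal positive charge, its methyl group and one hydrogen. C8, between C7 and C6, carries the formal negative charge and one hydrogen. C6 bears one hydrogen beside its methyl group.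

Which bonds change, as drawn? N4-C6 breaks and the ring opens. C8-C6 rises to a double bond.

What is new in the product, `C=[C:7](/[CH:8]=[CH:6]\C)[NH:4]C`? It is an open-chain diene with neither formal charge. The new double bond joins C8 and C6 and is drawn cis, with C7 and the methyl group of C6 on the same side. C6 now bears its methyl group, one hydrogen and that double bond. C8 bears one hydrogen and the same double bond. N4 is a neutral amine nitrogen, bearing one hydrogen and a methyl group on C7.

The two barriers told here count from the minimum at the reactant end of the path; in this class one molecule passes through the saddle point; all at B3LYP-D3(BJ)/def2-SVP, geometries and harmonic frequencies too, as an ideal gas at 298.15 K and 1 atm. A Gibbs free energy of activation adds to the electronic barrier the changes in zero-point energy, thermal enthalpy and, times minus the temperature, entropy. The electronic barrier of this step, 10.2 kcal/mol, becomes 9.1 kcal/mol in free energy: the correction amounts to -1.1 kcal/mol. -1.0 kcal/mol is the median correction over 74 of the class's steps, and -1.6 kcal/mol to -0.5 kcal/mol holds four in five of them; the step told here lies inside that range. An estimate for a further step of the class: its electronic barrier with 1.0 kcal/mol taken off, give or take 0.6 kcal/mol; at least four counted steps in five bear that out. 10.2 kcal/mol less 1.0 kcal/mol leaves 9.2 kcal/mol; computed: 9.1 kcal/mol; the gap, 0.1 kcal/mol, lies inside the margin.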